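The ring of atoms in which the bonds change has five members at the saddle point of `C=C[N:7]=[N+:1]=[N-:5].COC[CH:3]=[CH2:6]>>C=C[N:7]1[N:1]=[N:5][C@H:3](COC)[CH2:6]1`: N7, N1 and N5 from one molecule, C6 and C3 from the other. As drawn, from left to right, this step is a 1,3-dipolar cycloaddition of an azide to an alkene.

The azide `C=C[N:7]=[N+:1]=[N-:5]` holds a chain of three nitrogen atoms, N7, N1 and N5. As drawn, N7 is doubly bonded to N1, and N1 is doubly bonded to N5, with a formal positive charge on N1 and a formal negative charge on N5. N7 bears a vinyl group, and N5 is the open end of the chain, with no substituent. The vinyl group has its own carbon-carbon double bond, which stands outside the five reacting atoms and is drawn unchanged in the product. The alkene `[CH2:6]=[CH:3]COC` is allyl methyl ether. Its double bond joins C6, a methylene end with only hydrogen on it, to C3, which carries one hydrogen and a methoxymethyl group. The methylene carbon of that group is bonded directly to C3, and its oxygen links that carbon to a methyl group.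

Two bonds form in this step. N7-C6 is the new bond between the vinyl-bearing nitrogen and the methylene end of the alkene. N5-C3 is the new bond between the open end of the azide chain and the carbon that bears the methoxymethyl group. N7-N1 drops to a single bond, and C6-C3 drops to a single bond.

The drawn product `C=C[N:7]1[CH2:6][C@@H:3](COC)[N:5]=[N:1]1` is a triazoline, with a five-membered ring of three nitrogen atoms and two carbon atoms. In that ring, N7 is bonded to N1 and C6 and still bears the vinyl group. N1 and N5 are joined by a double bond, and the formal charges of the azide are gone. C6 is now a ring methylene, bonded to N7 and C3. C3 is a stereocentre, bonded to N5, C6, its hydrogen and the methoxymethyl group, which now hangs on the ring next to N5.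

Energies are electronic, at B3LYP-D3(BJ)/def2-SVP in the gas phase, counted from the complex of the two partners; how far a bond has come means the share made of its change in Wiberg bond order between the path's two ends. 17.5 kcal/mol up to the saddle point, -23.3 kcal/mol from end to end of the path. The saddle point has N7-C6 at 2.16 Å (bond order 0.32) and N5-C3 at 2.14 Å (bond order 0.35). There the two forming bonds have come 34% of their way on the mean; in its class, 434 steps computed alike, the median is 35% and eight of ten lie between 26% and 39%: this step lies inside that span. Halved at the median of their reaction energies, -21.0 kcal/mol, these steps show a median of 34% at the saddle points of the more downhill half and of 37% in the other half: in this class the bonds have come less far at the saddle points of the more downhill steps; this step is of the more downhill half. Three classes, computed alike and ordered by their median reaction energies, each with that median and, behind it, the median of how far the bonds have come at its saddle points: 120 steps of the kind an epoxidation of an alkene by a peracid (the Prilezhaev reaction): -52.6 kcal/mol, 28%; this step's own class, 434 steps: -21.0 kcal/mol, 35%; 74 steps of the kind a loss of dinitrogen from a 2,5-disubstituted tetrazole to a nitrile imine: +20.4 kcal/mol, 68%. A next step of this step's class has 9 points to allow for around the class's median: eight of ten or more of its steps keep within that; less far the more downhill that next step is.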